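The reactant carries a thiocarbonyl group at one end of a two-carbon chain and a trimethylsilyloxy group at the other, as drawn in `CS[C:2](=[S:7])[O:1][CH2:8][CH2:9]O[Si](C)(C)C>>CS[C:2]([SH:7])=[O:1].C[Si](C)(C)O[CH:9]=[CH2:8]`.

As drawn, from left to right, this step is a Chugaev elimination.

What sits on each reacting atom? C2 bears three groups: the thione sulfur S7, the chain oxygen O1 and a methylsulfanyl group. O1 joins C2 to C8. C8 is a methylene carbon with no substituent beyond O1 and its neighbour C9. C9 bears the silyloxy oxygen, the hydrogen H9 and one further hydrogen. No atom of the reactant carries a formal charge, and no ring is drawn in it.

Which bonds break? Two of them: H9-C9 breaks, and C8-O1 breaks. The second of these cuts the chain from the carbon atom C2, and the one molecule becomes two.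

Which bond forms? One: H9-S7 forms, and the hydrogen taken from C9 ends on the thione sulfur.

Which bonds change their order? Three, as the drawn structures show. C9-C8 rises to a double bond. O1-C2 rises to a double bond. C2-S7 drops to a single bond. The methylsulfanyl group and the silyloxy group keep their bonds to C2 and C9 throughout.

How are the reacting atoms linked at the saddle point? H9, S7, C2, O1, C8 and C9 form a ring of six atoms there.

What is new in the products? One fragment, `CS[C:2](=[O:1])[SH:7]`, has a carbonyl group at C2 and a thiol hydrogen on S7. The other, `[CH2:8]=[CH:9]O[Si](C)(C)C`, has a terminal alkene between C8 and C9, with the silyloxy group on C9.

B3LYP-D3(BJ)/def2-SVP for energies, geometries and harmonic frequencies alike, an ideal gas at 298.15 K and 1 atm; in this class one molecule passes through the saddle point, and barriers count from the reactant at its lowest located minimum.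

The Gibbs free energy of activation is the electronic barrier plus the changes in zero-point energy and thermal enthalpy, plus the entropy term, which is minus the temperature times the change in entropy.

In electronic energy 39.8 kcal/mol, in free energy 35.0 kcal/mol: this reaction's correction comes to -4.8 kcal/mol.

The entropy term alone comes to -0.4 kcal/mol: a single molecule keeps its translation and nearly all its rotation on the way to the saddle point.

109 reactions counted for the class: a median correction of -4.8 kcal/mol, four in five between -5.9 kcal/mol and -3.2 kcal/mol; here it lies inside that range.

What to try on a further reaction of the class: take off 4.8 kcal/mol, allow a margin of 1.6 kcal/mol; at least four cases in five stayed inside that.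

39.8 kcal/mol less 4.8 kcal/mol leaves 35.0 kcal/mol; computed: 35.0 kcal/mol; the gap, 0.0 kcal/mol, lies inside the margin.

How often such an estimate holds was counted on some computed cases of the class; for further cases it may hold less often.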